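The forecaster could see the structures, the bonds that change, the level and the medium, and it could see no number of the calculation. The reaction as drawn is `Br/[CH:5]=[CH:3]/[CH:4]=[CH2:6].O=C1OCC[C:8]1=[CH2:2]>>O=C1OCC[C@:8]12[CH2:6][CH:4]=[CH:3][C@@H:5](Br)[CH2:2]2`.

As drawn, from left to right, this step is a Diels-Alder reaction.

Partner A is `[CH2:6]=[CH:4]/[CH:3]=[CH:5]/Br`, which bears C3, C4, C5 and C6, and partner B is `[CH2:2]=[C:8]1CCOC1=O`, which bears C2 and C8.

What do the drawings settle? Partner A is an open chain of four carbons in the order C5, C3, C4, C6, drawn with double bonds at C5-C3 and C4-C6 and with bromine on C5. Partner B is a ring of five atoms that holds an ester group. C8 is the ring carbon next to the carbonyl carbon, and C2 is the methylene end of the double bond at C8. Two bonds form, C6-C8 and C5-C2. As drawn, C6-C4, C3-C5 and C8-C2 each drop to a single bond, and C4-C3 rises to a double bond. The new ring has six carbons, bromine stays on C5, and C8 ends up shared by both rings.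

What could be reasoned from that alone? The forecaster reasoned that the carbonyl conjugated with the C8-C2 double bond should activate partner B. It reasoned that bromine on C5 would donate weakly and that the ester group would withdraw. It expected the quaternary spiro centre at C8 to push the barrier up slightly. The forecaster then guessed a value for the barrier in electronic energy above the separated molecules.

What of the two forming bonds? The forecaster reasoned that C8 would be a quaternary carbon held in a ring, so C6-C8 should be the longer of the two. It reasoned that C5-C2 should form more tightly at the open methylene end.

And the look of the transition state? The forecaster concluded that it should be early, since it expected a strongly exothermic step and forming bonds with little pyramidalization.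

Does one saddle point carry both new bonds? The path has a single stage, and the transition state has a single imaginary frequency of 474i cm-1. In that mode, C6-C8 makes up 42% of the stretching of the two forming bonds in the imaginary mode, and C5-C2 makes up 58% of the stretching of the two forming bonds in the imaginary mode.

How long are the forming bonds at that point? The optimised structure has C6-C8 at 2.41 Å at the transition state. The forecast of 2.50 Å for C6-C8 came out 0.09 Å too long, which counts as a hit. At the other new bond the same structure has C5-C2 at 2.14 Å. The forecast of 2.22 Å for C5-C2 came out 0.08 Å too long, which counts as a hit. Set beside these, the closed ring has C6-C8 at 1.55 Å at the product end of the path and C5-C2 at 1.53 Å.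

Bond orders are Wiberg bond orders in the IAO basis and charges are IAO charges, at B3LYP-D3(BJ)/def2-SVP. How far, in those terms, has the bonding moved at the saddle point? The two new bonds carry a bond order of 0.28 for C6-C8 at the transition state and a bond order of 0.42 for C5-C2. C6-C8 stands at 29% of its change in bond order, and C5-C2 stands at 41% of its change in bond order. The two forming bonds have made 35% of their change in bond order on average. Within partner A the calculation has a bond order of 1.37 for C4-C3, a bond order of 1.54 for C6-C4 and a bond order of 1.45 for C3-C5. Within partner B it has a bond order of 1.46 for C8-C2. The structure as a whole has a synchronicity of 0.82 at the transition state. The blind forecast that the transition state would be early holds: this is an early transition state.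

Does charge pass between the partners on the way to this geometry? Partner A has given up 0.05 e of charge at the transition state, and partner B has taken up 0.05 e of charge at the transition state. Which pairing of frontier orbitals lies closer? The gap from the HOMO of partner B to the LUMO of partner A at B3LYP-D3(BJ)/def2-SVP, 6.1 eV, is larger than the gap from the HOMO of partner A to the LUMO of partner B at B3LYP-D3(BJ)/def2-SVP, 5.0 eV.

What remains is the cost of reaching this geometry. The level is ωB97M-V/def2-TZVP//B3LYP-D3(BJ)/def2-SVP in the gas phase, the energies are given in electronic energy and a barrier is counted from the separated molecules, unless something else is named. Over the whole step the calculation has a reaction energy of -49.9 kcal/mol at ωB97M-V/def2-TZVP//B3LYP-D3(BJ)/def2-SVP in the gas phase, in electronic energy, between the separate, relaxed molecules of the two sides. Now the climb itself, starting with what each partner pays to take up its shape. The electronic distortion energy of partner B at B3LYP-D3(BJ)/def2-SVP in the gas phase, 10.1 kcal/mol, is smaller than that of partner A, 19.2 kcal/mol. Against that stands an electronic interaction energy of -17.9 kcal/mol between the two distorted partners at the transition state at B3LYP-D3(BJ)/def2-SVP in the gas phase.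

Two barriers come out of the calculation. One is an 11.3 kcal/mol barrier at B3LYP-D3(BJ)/def2-SVP in the gas phase, in electronic energy, above the separated molecules. The other is a 17.6 kcal/mol barrier at ωB97M-V/def2-TZVP//B3LYP-D3(BJ)/def2-SVP in the gas phase, in electronic energy, above the separated molecules. The blind forecast of 18.0 kcal/mol for the barrier in electronic energy above the separated molecules at ωB97M-V/def2-TZVP//B3LYP-D3(BJ)/def2-SVP in the gas phase came out 0.4 kcal/mol too high, which counts as a hit.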